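Bonds that have to go in `CC(C)OC[C@@:4]1([F:2])[N:8]=[N:9]1>>CC(C)OC[C:4][F:2].[N:8]#[N:9]`: C4-N8 and C4-N9, both in the same step.

As drawn, from left to right, this step is a loss of dinitrogen from a diazirine to a carbene.

On the left stands one molecule, `CC(C)OC[C:4]1([F:2])[N:8]=[N:9]1`: a three-membered ring of one carbon and two nitrogens, with a double bond between the nitrogens. On the right stand two molecules, the carbene `CC(C)OC[C:4][F:2]` and dinitrogen `[N:8]#[N:9]`. No bond forms between atoms that are apart on the left. C4-N8 and C4-N9 are the two ring bonds to the carbon; once both are gone, the ring is open and N8 and N9 make up a molecule of their own. N8-N9 is drawn double in the ring and triple in dinitrogen. C4 is the ring carbon on the left and the carbene carbon on the right, with four bonds drawn on the left and two on the right. F2 is the fluorine on C4. The chain on C4 is a methylene carbon, then an ether oxygen carrying an isopropyl group.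

Everything here is at B3LYP-D3(BJ)/def2-SVP in the gas phase, the geometries and harmonic frequencies too; the class is one in which one molecule becomes two; both reaction energies are differences between the separate, relaxed molecules of the two sides, product side less reactant side; each species counts as an ideal gas at 1 atm, 298.15 K. The correction of this step is -14.4 kcal/mol: its reaction energy is 13.7 kcal/mol in electronic energy and -0.7 kcal/mol in free energy. One molecule ends as two, so vibration has turned into free motion: the entropy term alone comes to -11.4 kcal/mol; zero-point energy and thermal enthalpy make up the other -3.0 kcal/mol of the correction. Across all classes, over 8,144 computed steps in which one molecule becomes two (none larger than 24 non-hydrogen atoms), -15.1 kcal/mol is the median correction, and from -17.1 kcal/mol to -13.3 kcal/mol lie four in five; where no class is known, take 15.1 kcal/mol off the electronic reaction energy and keep a margin of 2.0 kcal/mol. The margin is too narrow for some kinds of splitting, though, which take off about 18 kcal/mol. In this class by itself 107 steps are counted: a median correction of -14.3 kcal/mol, with four in five from -14.8 kcal/mol to -12.9 kcal/mol; the step told here stands inside that range. Knowing the class sharpens the estimate: take 14.3 kcal/mol off the electronic reaction energy of a further step to reach the one in free energy, margin 1.4 kcal/mol (how far that range reaches from its median); such a margin covers the correction alone and says nothing of how accurate either reaction energy is. The coarser rule, worked on this step, gives -1.4 kcal/mol where the calculation has -0.7 kcal/mol: 0.7 kcal/mol apart, inside the coarser rule's margin of 2.0 kcal/mol. The class's rule on this step: 13.7 kcal/mol less 14.3 kcal/mol gives -0.6 kcal/mol, 0.1 kcal/mol from the computed -0.7 kcal/mol, inside the class's margin of 1.4 kcal/mol; the nearer estimate is the class's. B3LYP-D3(BJ)/def2-SVP puts this step's electronic reaction energy too high: on the same geometries ωB97M-V/def2-TZVP gives +7.2 kcal/mol.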